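How high is the barrier for moving the silyl group across this ketone, and what does the top of the path look like?

Begin with what the forecaster could see, and what not. It had the drawing, `C1CC([C:9](=[O:3])[CH2:4][SiH3:6])C1>>C1CC([C:9]([O:3][SiH3:6])=[CH2:4])C1`, along with the list of bonds that change, the level and the medium, and it had no number from the calculation. On the left, Si6 is bonded to C4, and C4 is joined to the carbonyl carbon C9. On the right, Si6 is bonded to O3, and C4 and C9 are joined by a double bond. Si6-O3 forms and Si6-C4 breaks in the same step. C9-O3 drops to a single bond, and C4-C9 rises to a double bond. The drawing also has a ring of four carbons as a substituent, and that ring is the same on both sides. The step drawn here, read from left to right, is a 1,3-shift of a silyl group from carbon to oxygen.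

The forecaster reasoned that the strong preference of silicon for oxygen should make the step clearly downhill. That pull should move the transition state somewhat toward the reactant side, but the forecaster judged shifts of this kind to be quite synchronous. It expected both partial bonds to be substantially stretched at the transition state, with the silicon-oxygen bond still noticeably longer than a finished bond. With only hydrogens on silicon, the silicon centre should expand its coordination willingly, and that should ease the barrier. The forecaster argued that the acute angles forced at silicon and at C9 would work against the shift. It mistakenly thought the carbon left behind would be poorly stabilized as a leaving partner, though the adjacent carbonyl group stabilizes negative charge on C4, as in an enolate. The forecaster concluded that the transition state would be central, and it guessed a value for the barrier and for each of the two lengths.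

Turn now to the saddle point. The calculation locates one with a single imaginary frequency of 493i cm-1, and the path has a single stage. Of the stretching of the two forming and breaking bonds in the imaginary mode, Si6-O3 makes up 32%, and of the stretching of the two forming and breaking bonds in the imaginary mode, Si6-C4 makes up 68%.

Take the bond being broken. The optimised structure of the ketone has an Si6-C4 distance of 1.90 Å at the reactant end of the path. Next comes an Si6-C4 distance of 2.25 Å at the transition state. The forecast of 2.25 Å for Si6-C4 turned out exactly right, which counts as a hit.

Take the bond being made. The computed path ends with an Si6-O3 distance of 1.68 Å at the product end of the path. Against that stands an Si6-O3 distance of 1.92 Å at the transition state. The forecast of 2.05 Å for Si6-O3 turned out 0.13 Å too long, which counts as a hit.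

How far has each bond come? Here charges are IAO charges and bond orders are Wiberg bond orders in the IAO basis, at B3LYP-D3(BJ)/def2-SVP. The saddle-point structure carries Si6-O3 with a bond order of 0.46 at the transition state and Si6-C4 with a bond order of 0.42. The carbon and oxygen frame shows C4-C9 with a bond order of 1.35 and C9-O3 with a bond order of 1.37. On the oxygen, the charge runs from -0.40 e on O3 at the reactant end of the path to -0.50 e on O3 at the transition state. On the silicon, it runs from 0.64 e on Si6 at the reactant end of the path to 0.75 e on Si6 at the transition state. In terms of progress, Si6-O3 stands at 56% of its change in bond order, and Si6-C4 stands at 54% of its change in bond order. The two forming and breaking bonds have made 55% of their change in bond order on average. The blind forecast that the transition state would be central holds: the transition state is central.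

Now the energies. For these, unless something else is named, barriers are counted from the minimum at the reactant end of the path and given in free energy (low modes after Grimme, 1 M), in the gas phase, at ωB97M-V/def2-TZVP//B3LYP-D3(BJ)/def2-SVP. The step as a whole comes with a -8.8 kcal/mol reaction energy between the minima at the two ends of the path, in free energy (low modes after Grimme, 1 M) at ωB97M-V/def2-TZVP//B3LYP-D3(BJ)/def2-SVP in the gas phase. At B3LYP-D3(BJ)/def2-SVP, in electronic energy, the SMD (solvation model based on density) continuum model of acetonitrile in place of the gas phase moves the barrier, counted from the reactant at its lowest located minimum, by 0.1 kcal/mol: the two values count as about the same. Now the barrier itself. On the geometries optimised at B3LYP-D3(BJ)/def2-SVP, the saddle point's and those of the minima on both sides, the barrier in free energy (low modes after Grimme, 1 M) above the minimum at the reactant end of the path in the gas phase comes to 30.4 kcal/mol at B3LYP-D3(BJ)/def2-SVP, 27.7 kcal/mol at B3LYP-D3(BJ)/def2-TZVP, 26.8 kcal/mol at M06-2X/def2-TZVP, 32.4 kcal/mol at ωB97X-D/6-311+G(d,p) and 26.3 kcal/mol at ωB97M-V/def2-TZVP. The blind forecast of 33.0 kcal/mol for the barrier in free energy (low modes after Grimme, 1 M) above the minimum at the reactant end of the path at ωB97M-V/def2-TZVP//B3LYP-D3(BJ)/def2-SVP in the gas phase turned out 6.7 kcal/mol too high.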